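The forecaster thought of one group at once on seeing this drawing: `CC(=O)/[CH:2]=[CH:8]/[CH:5]=[CH2:9].C/[N:3]=[CH:4]/c1ccoc1>>CC(=O)[C@H:2]1[CH:8]=[CH:5][CH2:9][C@H:4](c2ccoc2)[N:3]1C`. It reasoned that the acetyl group on C2 should make the four-carbon chain electron-poor.

Before we follow that thought any further, let us read the board together. The step drawn here, read from left to right, is a hetero-Diels-Alder reaction of a diene with a heterodienophile. Partner A is `[CH2:9]=[CH:5]/[CH:8]=[CH:2]/C(C)=O`, which bears C2, C5, C8 and C9, and partner B is `C/[N:3]=[CH:4]/c1ccoc1`, which bears N3 and C4. We can take the changes straight off the drawing. C8-C2 and C9-C5 are drawn double in partner A, and C4-N3 is drawn double in partner B. On the product side C9-C4 forms and C2-N3 forms, C5-C8 rises to a double bond, and C8-C2, C9-C5 and C4-N3 each drop to a single bond. That closes a ring of six atoms with N3 in it. The acetyl group stays on C2, the furan ring stays on C4, and a methyl group stays on N3.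

Three questions now stand open on the board: how high, how long and how central.

The forecaster judged partner B a weak partner for this kind of step. It reasoned that no acid would activate the nitrogen, so it expected a barrier clearly above that of a carbocyclic cycloaddition with an activated alkene. The forecaster mistakenly reasoned that C9 should be the most nucleophilic carbon of the chain because it stands remote from the acetyl group, when in fact conjugation with that group makes C9 the electrophilic end. It judged C4 to be the electrophilic end of the carbon-nitrogen double bond. The forecaster therefore expected C9-C4 to be the advanced bond at the transition state. It expected C2-N3 to stay behind because the lone pair on N3 should not yet be aligned. The forecaster expected a central transition state once the two bonds were averaged.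

Now we turn to the calculation, and we begin by agreeing on how to read its energies: unless the sentence names something else, read every energy as electronic energy at B3LYP-D3(BJ)/def2-SVP in the gas phase and every barrier as measured from the separated molecules. We take the barrier next, and we read it four ways on one set of structures. One reading is a barrier that comes to 21.9 kcal/mol above the separated molecules, in electronic energy at M06-2X/def2-TZVP//B3LYP-D3(BJ)/def2-SVP in the gas phase. Another is a barrier that comes to 18.2 kcal/mol above the separated molecules, in electronic energy at PBE0-D3(BJ)/def2-TZVP//B3LYP-D3(BJ)/def2-SVP in the gas phase. A third is a barrier that comes to 18.1 kcal/mol above the separated molecules, in electronic energy at B3LYP-D3(BJ)/6-31G(d)//B3LYP-D3(BJ)/def2-SVP in the gas phase. The fourth, the one we carry forward, is a barrier that comes to 17.1 kcal/mol above the separated molecules, in electronic energy at B3LYP-D3(BJ)/def2-SVP in the gas phase. The blind forecast of 22.0 kcal/mol for the barrier in electronic energy above the separated molecules at B3LYP-D3(BJ)/def2-SVP in the gas phase lies 4.9 kcal/mol over the calculated value.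

What goes into that climb? Each partner pays for its new shape, and the bill opens with 24.6 kcal/mol of electronic energy to distort partner A into its transition-state shape at B3LYP-D3(BJ)/def2-SVP in the gas phase. Next to it stands 7.7 kcal/mol of electronic energy to distort partner B into its transition-state shape at B3LYP-D3(BJ)/def2-SVP in the gas phase. Against these we write an electronic interaction energy of -15.2 kcal/mol between the two distorted partners at the transition state at B3LYP-D3(BJ)/def2-SVP in the gas phase. For the whole step we put down a reaction energy that comes to -27.0 kcal/mol between the separate, relaxed molecules of the two sides, in electronic energy at B3LYP-D3(BJ)/def2-SVP in the gas phase.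

How long are the two new bonds at the saddle point? The optimised structure, which has a single imaginary frequency of 497i cm-1, shows C9-C4 at 2.46 Å at the transition state. The forecast of 2.05 Å for C9-C4 is 0.41 Å shorter than the calculated value. Its companion comes in with C2-N3 at 1.83 Å. The forecast of 2.48 Å for C2-N3 is 0.65 Å longer than the calculated value. For comparison, we note C9-C4 at 1.54 Å at the product end of the path and C2-N3 at 1.47 Å.

Lengths alone leave the last question open, so we need one more measure, and here by bond order is meant the Wiberg bond order in the IAO basis, by charge the IAO charge. The saddle point has a C9-C4 bond order of 0.28 at the transition state and a C2-N3 bond order of 0.56. Along the old framework we write down a C5-C8 bond order of 1.42, a C8-C2 bond order of 1.28 and a C9-C5 bond order of 1.53, and beside them a C4-N3 bond order of 1.45. The imaginary mode has its own say: of the stretching of the two forming bonds in the imaginary mode, C2-N3 makes up 75%. Now for the progress of each new bond. C9-C4 has made 29% of its change in bond order at the transition state, and C2-N3 has made 56% of its change in bond order. The blind forecast that C9-C4 would be the advanced bond does not hold: C2-N3 is ahead. The two forming bonds have made 43% of their change in bond order on average, and the calculation reports a synchronicity of 0.67 at the transition state. The blind forecast that the transition state would be central holds: the saddle point is central.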